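The bonds we care about stand in this drawing: `C[C:6]#[C:7][CH2:9][N@@+:3](C)(c1ccoc1)[O-:8]>>C[C:6](=[C:7]=[CH2:9])[O:8][N:3](C)c1ccoc1`. We have to make C6-O8 and we have to break C9-N3. The step drawn here, read from left to right, is a [2,3] shift of propargylamine N-oxides to O-allenyl hydroxylamines.

Let us read the atoms around those two bonds, slowly. N3 carries the formal positive charge, and O8, bonded to it, carries the formal negative one. N3 also bears a methyl group and the furan ring, and it holds C9, a methylene carbon. C9 is joined to C7, and C7 is triple-bonded to C6, which bears the other methyl group. On the right-hand side, O8 is still bonded to N3 and now also to C6, and the formal charges are gone. C6, C7 and C9 make up the allene, with C9 as its methylene end. C7-C9 gains double-bond character, and C6-C7 is drawn as a double bond in the product.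

So we write our questions on the board. How far apart are the reacting atoms at the saddle point? Which of the two bonds has moved further by then? What happens to the charge on O8 and on C9? How high is the climb, and where does the step end?

We take the two ends of the path as our marks: the reactant has a C9-N3 distance of 1.54 Å at the reactant end of the path, and the product has a C6-O8 distance of 1.38 Å at the product end of the path. Between them lies the transition state, with 2.57 Å for C6-O8 and 1.99 Å for C9-N3 at the transition state.

Now we need a measure of progress. Bond orders are Wiberg bond orders in the IAO basis and charges are IAO charges, at B3LYP-D3(BJ)/def2-SVP. The saddle point has a bond order of 0.11 for C6-O8 at the transition state and a bond order of 0.47 for C9-N3. C6-O8 has covered 11% of the way to its product bond order, and C9-N3 has covered 45% of the way to its product bond order. At the transition state, C6-O8 is less advanced than C9-N3. Along the carbon chain, we read a bond order of 1.27 for C7-C9 at the transition state and a bond order of 2.57 for C6-C7. Where does that put the saddle point between the two ends? The two forming and breaking bonds have made 28% of their change in bond order on average, and the transition state is early.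

Next, the charges, each atom in the reactant and then at the saddle point. O8 has a charge of -0.70 e on O8 at the reactant end of the path and then a charge of -0.54 e on O8 at the transition state. C9 has a charge of -0.16 e on C9 at the reactant end of the path and then a charge of -0.25 e on C9 at the transition state.

That leaves the energy. The setting, unless another is named: electronic energy, ωB97M-V/def2-TZVP//B3LYP-D3(BJ)/def2-SVP, the gas phase, with a barrier measured from the minimum at the reactant end of the path. For the climb, the calculation gives an 18.6 kcal/mol barrier above the minimum at the reactant end of the path, in electronic energy at ωB97M-V/def2-TZVP//B3LYP-D3(BJ)/def2-SVP in the gas phase. The step closes with a -18.4 kcal/mol reaction energy between the minima at the two ends of the path, in electronic energy at ωB97M-V/def2-TZVP//B3LYP-D3(BJ)/def2-SVP in the gas phase.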